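`C[C@H:3]1[C:8](=[O:7])[CH2:2][CH:9]=[C:5]1c1ccccc1F>>C/[CH:3]=[C:5](\c1ccccc1F)[CH:9]=[CH2:2].[C-:8]#[O+:7]`

`C[C@H:3]1[C:8](=[O:7])[CH2:2][CH:9]=[C:5]1c1ccc(Cl)cc1>>C/[CH:3]=[C:5](\c1ccc(Cl)cc1)[CH:9]=[CH2:2].[C-:8]#[O+:7]`

Each of the two reactions drawn here, read from left to right, is a cheletropic loss of carbon monoxide from a cyclic ketone to a diene.

The 2-fluorophenyl member and the 4-chlorophenyl member differ in one group, the benzene ring on C5: in the 2-fluorophenyl member this ring holds fluorine on the carbon next to its point of attachment, and in the 4-chlorophenyl member it holds chlorine on the carbon opposite that point. Each reactant is a five-membered cyclic ketone with one carbon-carbon double bond in the ring and a methyl group on a ring carbon beside the carbonyl. By label, the ring runs C3, C8, C2, C9, C5 and back to C3; C8 is the carbonyl carbon and bears O7, C3 bears the methyl group, and C2 is a methylene carbon. In both reactions two bonds break, C3-C8 and C2-C8, and none forms. C3-C5 rises to a double bond, C9-C2 rises to a double bond, C8-O7 rises to a triple bond, and C5-C9 drops to a single bond. C5, the atom bearing the varied group, is an end of neither breaking bond; it stands next to C3, which is. The products are carbon monoxide, made up of C8 and O7, and an open-chain diene that still carries the varied group on C5.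

All barriers here are electronic energies from one level, B3LYP-D3(BJ)/def2-SVP; the two barriers have the same kind of zero: the reactant at its lowest located minimum; no lower barrier is named where the two lie within 1.0 kcal/mol; no structure is optimised anew in the solvent model: the geometries are the gas-phase ones.

In the gas phase one finds a barrier of 52.9 kcal/mol for the 2-fluorophenyl member and of 53.6 kcal/mol for the 4-chlorophenyl member; at 0.7 kcal/mol apart the two are too close to call.

In a conductor-like polarizable continuum model of acetonitrile the calculation gives 54.8 kcal/mol for the 2-fluorophenyl member and 55.9 kcal/mol for the 4-chlorophenyl member; between the two lies a gap of 1.1 kcal/mol, the 2-fluorophenyl member being the lower.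

From the gas phase to the conductor-like model of acetonitrile the 2-fluorophenyl member's barrier moves by +1.9 kcal/mol and the 4-chlorophenyl member's by +2.3 kcal/mol; with its sign, as the 4-chlorophenyl member's barrier less the 2-fluorophenyl member's, the gap reads +0.7 kcal/mol and then +1.1 kcal/mol: a move of 0.4 kcal/mol.

Across 320 counted pairs of 264 reactions in this class, the median size of a barrier's move is 2.0 kcal/mol, that of a gap's move 0.3 kcal/mol; 0.6 kcal/mol or less is the move of eight gaps in ten; 131 of the pairs have a gap that is called in the gas phase: in the conductor-like model of acetonitrile the order is kept in 116 of these, turned round in none and too close to call in 15; this pair is among those counted.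

For a further pair of this class, the gap in the gas phase stands for the gap in the conductor-like model of acetonitrile, give or take 0.6 kcal/mol in eight cases of ten; the barriers themselves move at least twice as far: 2.0 kcal/mol in the median against 0.3 kcal/mol; none of these numbers says how accurate the continuum model is.

This pair's own move of the gap, 0.4 kcal/mol, lies within the 0.6 kcal/mol that covers eight cases of ten; in the gas phase the two are too close to call; in the conductor-like model of acetonitrile the 2-fluorophenyl member has the lower barrier.

How often such an estimate holds was counted on some computed cases of the class; for further cases it may hold less often.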